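`Cl[C:10]1=[CH:6][C:1](=[O:7])[C:3](=[O:5])[O:4]1`

Take the bonds O4-C3 and C3-C1 in `Cl[C:10]1=[CH:6][C:1](=[O:7])[C:3](=[O:5])[O:4]1>>Cl[C:10]([CH:6]=[C:1]=[O:7])=[O:4].[C-:3]#[O+:5]`: both have to break, and no two atoms that stand apart in the reactant end up bonded. What you have to work out is what the two cuts do to the bonds around them.

Start by reading the reactant, `[O:7]=[C:1]1[CH:6]=[C:10](Cl)[O:4][C:3]1=[O:5]`. It holds a ring of five atoms: C10, C6, C1, C3 and O4. C10 carries the chlorine and stands in a double bond to C6, the one carbon with a hydrogen. C1 and C3 are bonded carbonyl carbons, C1 bearing O7 and C3 bearing O5. O4 bridges C3 and C10.

What comes away when you break both ring bonds at C3? C3 leaves with O5 and nothing else, and that fragment is carbon monoxide, `[C-:3]#[O+:5]`. C3-O5, a double bond in the ring, ends as a triple bond.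

And the atoms that stay? Look at O4. It has lost C3, and C10 is its only neighbour, so O4-C10 rises to a double bond. C10 now bears a carbonyl oxygen and a chlorine: it is the carbon of an acid chloride. Four bonds are all that C10 has, so C6-C10 drops to a single bond. Now look at C1. It has lost C3, it is still drawn with its double bond to O7, and C6 is its remaining neighbour, so C1-C6 rises to a double bond. C1 now stands at the centre of a ketene unit. The open chain `[O:7]=[C:1]=[CH:6][C:10](=[O:4])Cl` runs from the chlorine through C10 and C6 to C1 and O7. Check your count: eight heavy atoms go in, six end up in the chain and two in carbon monoxide.

What does it take to reach the saddle point on the way to this pair of products?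

No structure was relaxed in a solvent: each number there rests on single points at the gas-phase geometries and is set against the gas phase; energies are electronic, at B3LYP-D3(BJ)/def2-SVP, the barrier counted from the minimum at the reactant end of the path; 0.5 kcal/mol or less counts as about the same. This ring opening comes with a barrier of 17.6 kcal/mol in the gas phase. C3 is the one ring atom whose two ring bonds both break. The conductor-like model raises the barrier by 2.1 kcal/mol in acetonitrile and raises it by 1.1 kcal/mol in toluene. SMD raises the barrier by 2.6 kcal/mol in acetonitrile and raises it by 1.5 kcal/mol in toluene. Which of the two continuum models is used, the conductor-like one or SMD, moves the barrier by no more than 0.5 kcal/mol for either solvent. The charges are IAO charges. The labelled atoms are the ring atoms C10, C6, C1, C3 and O4 with the carbonyl oxygens O5 and O7, and the bonds that change at them are O4-C3, C3-C1, O4-C10, C3-O5, C1-C6, C6-C10 and O7-C1, though the last is drawn as a double bond in both reactant and product and only its computed order shifts. Signs aside, the labelled atoms bear about as much charge at the transition state as at the reactant end of the path. Take 100 steps computed alike whose labelled atoms bear about as much charge, signs aside, at the transition state: acetonitrile in the conductor-like model lowers the barrier in 51 of them, leaves it about the same in 33 and raises it in 16; this step is among the 16 with the higher barrier; in SMD acetonitrile raises this step's barrier.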